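Question: for the step `N[CH2:9]O.C[C:3](=O)[OH:2]>>C[C:3](=O)[C@@H:9](N)O.[OH2:2]`, how high is the barrier at each of the levels applied to the optimised structures?

Answer. Start from the structures as drawn. In `N[CH2:9]O`, C9 is a saturated carbon that bears an amino group, a hydroxyl group and two hydrogens, one of which is H9. In `C[C:3](=O)[OH:2]`, C3 is the carboxyl carbon: it bears a methyl group, a doubly bonded oxygen and the hydroxyl oxygen O2. The products are the ketone `C[C:3](=O)[C@@H:9](N)O` and water, `[OH2:2]`. Comparing the two sides atom by atom shows which bonds must change. C9-C3 forms, and this joins the two carbon skeletons. H9-O2 forms, and this completes the water molecule. C9-H9 breaks, and C3-O2 breaks. Two bonds form and two bonds break, all in the same step. At the saddle point the reacting atoms C9, H9, O2 and C3 make up a ring of four atoms. The amino and hydroxyl groups stay on C9, and the methyl group and the carbonyl oxygen stay on C3.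

The saddle point and the minima on both sides were optimised at B3LYP-D3(BJ)/def2-SVP; every other level enters as a single point on those structures. What does it cost to reach this four-membered arrangement, and what does each level say about it? A convention comes before any energy: what follows is electronic energy at B3LYP-D3(BJ)/def2-SVP in the gas phase wherever nothing else is named, with each barrier counted from the separated molecules.

For the climb to the saddle point, with the saddle point and the minima on both sides kept as optimised at B3LYP-D3(BJ)/def2-SVP, the barrier in electronic energy above the separated molecules in the gas phase comes to 68.5 kcal/mol at B3LYP-D3(BJ)/def2-SVP, 74.0 kcal/mol at B3LYP/def2-SVP and 74.3 kcal/mol at ωB97M-V/def2-TZVP.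

How do the two sides of the equation compare in energy? The geometry's own level yields an 11.1 kcal/mol reaction energy in electronic energy between the separate, relaxed molecules of the two sides at B3LYP-D3(BJ)/def2-SVP in the gas phase. With the dispersion term left out, the result is a 13.3 kcal/mol reaction energy in electronic energy between the separate, relaxed molecules of the two sides at B3LYP/def2-SVP//B3LYP-D3(BJ)/def2-SVP in the gas phase. The third level returns a 7.9 kcal/mol reaction energy in electronic energy between the separate, relaxed molecules of the two sides at ωB97M-V/def2-TZVP//B3LYP-D3(BJ)/def2-SVP in the gas phase.

Now the shifts of the barrier against the geometry's own level. As for the dispersion term, at B3LYP-D3(BJ)/def2-SVP, in electronic energy, the D3(BJ) dispersion term lowers the barrier, counted from the separated molecules, by 5.5 kcal/mol. As for the third level, in electronic energy in the gas phase, the change from B3LYP-D3(BJ)/def2-SVP to ωB97M-V/def2-TZVP//B3LYP-D3(BJ)/def2-SVP raises the barrier, counted from the separated molecules, by 5.9 kcal/mol.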